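The substituents would decide how each end of the reacting pair behaves: that was the forecaster's first thought on seeing the two structures. As drawn, the step is `CC(=O)/[CH:3]=[N+:1](\C)[CH2-:7].C[C:4](C)=[CH2:8]>>CC(=O)[C@H:3]1[N:1](C)[CH2:7][C:4](C)(C)[CH2:8]1`. The step drawn here, read from left to right, is a 1,3-dipolar cycloaddition of an azomethine ylide to an alkene. Partner A is `[CH2-:7]/[N+:1](C)=[CH:3]/C(C)=O`, which bears N1, C3 and C7, and partner B is `[CH2:8]=[C:4](C)C`, which bears C4 and C8.

What can be read off the drawing alone? In partner A, C3 carries the acetyl group and is joined to N1. N1 carries a methyl group and the formal positive charge, and it is joined to C7, a methylene end with the formal negative charge. In partner B, C8 is the terminal methylene and C4 carries two methyl groups. Two bonds form, C3-C8 and C7-C4. The product is a five-membered ring with one nitrogen in it, and the acetyl group stays on that ring.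

Which end of each partner would do what? The forecaster reasoned that the acetyl group would pull electron density out of C3. The forecaster concluded that C3 would be the electrophilic end and that C7 would keep most of the anionic character, but this is probably the wrong way round, since the acetyl group stabilises negative charge at C3 and leaves C7 more iminium-like. On the alkene, C8 should be the nucleophilic carbon and C4 the more positive end.

What would that mean for the two distances? The forecaster concluded that C8 would reach for C3 and that this bond should be the more advanced one at the transition state. The forecaster expected C7-C4 to lag on electronic grounds and because of the two methyl groups on C4; that distance should stay long.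

How high would the barrier be? The forecaster reasoned that an alkene with no activating group and a dipole damped by acetyl conjugation would hold the barrier up. The ring closure should still remain fairly facile.

And the look of the transition state? The forecaster expected an early one from the long forming bonds and the exothermic ring closure.

Now the calculation, and with it the shape of the path. Does anything stop along the way between the two partners and the ring? Along the path the bonds change in one stage.

How high is the pass? Unless something else is named, an energy here is an electronic energy at ωB97M-V/def2-TZVP on geometries from B3LYP-D3(BJ)/def2-SVP in the gas phase and a barrier is counted from the complex of the two partners. In the calculation, level after level on the same structures (the saddle point and the minima on both sides, from B3LYP-D3(BJ)/def2-SVP), the barrier in electronic energy above the complex of the two partners in the gas phase reads 9.1 kcal/mol at B3LYP-D3(BJ)/def2-SVP, 9.2 kcal/mol at PBE0-D3(BJ)/def2-TZVP, 12.0 kcal/mol at ωB97X-D/6-311+G(d,p), 13.1 kcal/mol at ωB97X-D/def2-TZVP and 11.5 kcal/mol at ωB97M-V/def2-TZVP. The blind forecast of 16.0 kcal/mol for the barrier in electronic energy above the complex of the two partners at ωB97M-V/def2-TZVP//B3LYP-D3(BJ)/def2-SVP in the gas phase proved 4.5 kcal/mol too high.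

Where does the path end? The whole step comes with a reaction energy of -47.7 kcal/mol in electronic energy between the minima at the two ends of the path at ωB97M-V/def2-TZVP//B3LYP-D3(BJ)/def2-SVP in the gas phase.

What does the climb ask of each partner? The electronic distortion energy of partner B at B3LYP-D3(BJ)/def2-SVP in the gas phase, 9.3 kcal/mol, is smaller than that of partner A, 10.5 kcal/mol. Against these costs stands an electronic interaction energy of -16.0 kcal/mol between the two distorted partners at the transition state at B3LYP-D3(BJ)/def2-SVP in the gas phase.

Which pair of frontier orbitals lies closest? The separate partners have the HOMO of partner A at -5.2 eV at B3LYP-D3(BJ)/def2-SVP and the LUMO of partner A at -1.5 eV at B3LYP-D3(BJ)/def2-SVP on one side. On the other side they have the HOMO of partner B at -6.7 eV at B3LYP-D3(BJ)/def2-SVP and the LUMO of partner B at 0.5 eV at B3LYP-D3(BJ)/def2-SVP. The gap from the HOMO of partner B to the LUMO of partner A at B3LYP-D3(BJ)/def2-SVP, 5.2 eV, is smaller than the gap from the HOMO of partner A to the LUMO of partner B at B3LYP-D3(BJ)/def2-SVP, 5.7 eV.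

How long are the new contacts at the top of the pass? The optimised structure has C3-C8 measuring 2.43 Å at the transition state. The forecast of 2.15 Å for C3-C8 proved 0.28 Å too short. At the methylene end of partner A, the same structure has C7-C4 measuring 2.26 Å. The forecast of 2.50 Å for C7-C4 proved 0.24 Å too long. Set beside these, the ring has C3-C8 measuring 1.55 Å at the product end of the path and C7-C4 measuring 1.57 Å.

What do the bonds themselves look like at that point? Charges are IAO charges and bond orders are Wiberg bond orders in the IAO basis, at B3LYP-D3(BJ)/def2-SVP. The two new bonds stand at a bond order of 0.27 for C3-C8 at the transition state and a bond order of 0.33 for C7-C4. Among the bonds inside the partners, the calculation has a bond order of 1.55 for C8-C4 and a bond order of 1.35 for C7-N1.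

Which way has charge gone by then? Partner A has given up 0.07 e of charge at the transition state, and partner B has taken up 0.07 e of charge at the transition state.

There remains the look of the transition state. C3-C8 has made 28% of its change in bond order at the transition state, and C7-C4 has made 34% of its change in bond order. The computed structure also has a synchronicity of 0.89 at the transition state. The two forming bonds have made 31% of their change in bond order on average at the transition state. The blind forecast that the transition state would be early holds: this is an early transition state.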